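`C[N:4]=[N+:5]=[N-:1].Fc1cccc([C:8]#[CH:7])c1>>C[n:4]1[n:5][n:1][c:8](-c2cccc(F)c2)[cH:7]1` is the 3-fluorophenyl member and `C[N:4]=[N+:5]=[N-:1].c1coc([C:8]#[CH:7])n1>>C[n:4]1[n:5][n:1][c:8](-c2ncco2)[cH:7]1` is the oxazol-2-yl member. As drawn, from left to right, either reaction is a 1,3-dipolar cycloaddition of an azide to an alkyne. The single change between the two structures is the group on C8, an atom that gains a bond in the reaction. In the 3-fluorophenyl member this group is a benzene ring bearing fluorine, with the fluorine meta to the ring carbon joined to C8. In the oxazol-2-yl member it is a five-membered ring holding one oxygen and one nitrogen, joined to C8 through the ring carbon that stands between those two heteroatoms. The azide partner is methyl azide in both reactions: a chain of three nitrogen atoms, N4, N5 and N1, with the methyl group on N4, the formal positive charge on N5 and the formal negative charge on N1. The alkyne partner is terminal in each member, with a hydrogen on C7. Two bonds form, N4-C7 and N1-C8, and no bond is drawn as breaking; C7-C8, N4-N5 and N5-N1 remain as connections within the new ring. Each product is a triazole, a five-membered ring of three nitrogen and two carbon atoms, running N4, N5, N1, C8, C7 and closing back on N4.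

For either member a barrier is the height above the separated molecules; a gap is called only where it is larger than 1.0 kcal/mol; both kinds of energy are asked on one set of geometries, optimised at B3LYP-D3(BJ)/def2-SVP, with the harmonic frequencies from there; the level B3LYP-D3(BJ)/def2-SVP and the gas phase hold for every barrier here; for the free energies every molecule counts as an ideal gas at 1 atm and 298.15 K; from two separated molecules a barrier in free energy also counts the free motion that is lost when the two move as one at the saddle point, which the electronic energy leaves out. For the 3-fluorophenyl member the barrier in electronic energy is 14.8 kcal/mol, for the oxazol-2-yl member it is 13.6 kcal/mol; the oxazol-2-yl member's is the lower by 1.2 kcal/mol. In free energy, the 3-fluorophenyl member has a barrier of 27.2 kcal/mol and the oxazol-2-yl member one of 25.3 kcal/mol; the oxazol-2-yl member's is the lower by 1.9 kcal/mol. The barriers move by +12.4 kcal/mol for the 3-fluorophenyl member and by +11.7 kcal/mol for the oxazol-2-yl member between electronic energy and free energy: the gap (the oxazol-2-yl member's barrier less the 3-fluorophenyl member's) goes from -1.2 kcal/mol to -1.9 kcal/mol and so moves by 0.7 kcal/mol. For the 420 pairs counted in this class, which 327 reactions make up, 12.5 kcal/mol is the median size of a barrier's move and 0.5 kcal/mol that of a gap's; eight of ten gaps move by 1.0 kcal/mol or less; among the 226 pairs with a called gap in electronic energy the order is the same in free energy for 165, the other way round for 3 and too close to call for 58; this pair is one of those counted. Should a further pair of this class come up, carry the gap over from electronic energy to free energy unchanged and allow 1.0 kcal/mol, which covers eight cases of ten; against a gap's 0.5 kcal/mol, a barrier's own median move is 12.5 kcal/mol: twice as much or more; none of these numbers says how accurate the harmonic treatment is. For this pair the gap's move is 0.7 kcal/mol: within the 1.0 kcal/mol of eight in ten; the order of the two holds, with the oxazol-2-yl member the lower in electronic energy as in free energy.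

How often such an estimate holds was counted on some computed cases of the class; for further cases it may hold less often.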